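`F/[CH:6]=[CH:9]/[CH:2]=[CH2:4].O=C1C=CC(=O)[CH:3]=[C:7]1Br`

Let us draw the ring of six reacting atoms at the saddle point and walk around it: C4, C2, C9, C6, C7, C3, and back to C4. Four of these atoms come from the fluorinated diene `F/[CH:6]=[CH:9]/[CH:2]=[CH2:4]`, where the fluorine sits on C6 and C4 is the methylene end. The other two come from the bromoquinone `O=C1C=CC(=O)[CH:3]=[C:7]1Br`, where C7 carries the bromine and C3 carries a hydrogen.

Now the bonds. C4-C3 forms and C6-C7 forms, so a new carbocycle is fused onto the quinone ring. Inside the diene, C4-C2 drops to a single bond, C9-C6 drops to a single bond, and C2-C9 rises to a double bond. In the quinone, C3-C7 drops to a single bond. That gives us `O=C1C=CC(=O)[C@@:7]2(Br)[C@H:6](F)[CH:9]=[CH:2][CH2:4][C@@H:3]12`, with fluorine and bromine on neighbouring carbons, C6 and C7. The approach we have located is the exo one.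

We have one set of optimised structures, the saddle point and the minima on both sides, and every other level is a single point on those structures. Before any energy goes on the board, let us fix the convention: the level is B3LYP-D3(BJ)/def2-SVP in the gas phase and the energies are given in electronic energy, unless something else is named; a barrier is counted from the separated molecules.

What is open, then? How high is the barrier at the level of the geometries? Which way, and by how much, does it shift when we keep the basis set and exchange the method? And what happens when both the method and the basis set are exchanged?

We take the shifts before the barriers. For the level that shares the basis set, set against B3LYP-D3(BJ)/def2-SVP, PBE0-D3(BJ)/def2-SVP//B3LYP-D3(BJ)/def2-SVP lowers the barrier, counted from the separated molecules, by 2.3 kcal/mol, both in electronic energy in the gas phase. For the level with the other basis set, set against B3LYP-D3(BJ)/def2-SVP, ωB97M-V/def2-TZVP//B3LYP-D3(BJ)/def2-SVP raises the barrier, counted from the separated molecules, by 6.3 kcal/mol, both in electronic energy in the gas phase.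

Now we write the barriers themselves next to the ring, in the same order of levels: with the saddle point and the minima on both sides kept as optimised at B3LYP-D3(BJ)/def2-SVP, the barrier in electronic energy above the separated molecules in the gas phase comes to 10.8 kcal/mol at B3LYP-D3(BJ)/def2-SVP, 8.5 kcal/mol at PBE0-D3(BJ)/def2-SVP and 17.0 kcal/mol at ωB97M-V/def2-TZVP.

The reaction energies get their own corner of the board. At the level of the geometries the calculation finds a reaction energy of -42.2 kcal/mol in electronic energy between the separate, relaxed molecules of the two sides at B3LYP-D3(BJ)/def2-SVP in the gas phase. Next to it we write a reaction energy of -51.3 kcal/mol in electronic energy between the separate, relaxed molecules of the two sides at PBE0-D3(BJ)/def2-SVP//B3LYP-D3(BJ)/def2-SVP in the gas phase. The third entry is a reaction energy of -44.7 kcal/mol in electronic energy between the separate, relaxed molecules of the two sides at ωB97M-V/def2-TZVP//B3LYP-D3(BJ)/def2-SVP in the gas phase.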